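Read as drawn, the two partners offer few places to react. The diazo compound `Clc1ccc([CH:4]=[N+:7]=[N-:6])cc1` carries a hydrogen and a para-chlorophenyl ring on C4, which is joined to the central nitrogen N7, and N7 in turn to the terminal nitrogen N6. The alkyne `C[C:3]#[C:9]Br` has a methyl group on C3 and a bromine atom on C9. The three-atom unit running from C4 through N7 to N6 can add across the triple bond in two orientations, each through a ring of five reacting atoms.

On the bromo-bearing carbon at nitrogen path, C4-C3 forms and N6-C9 forms, giving `C[C:3]1=[C:9](Br)[N:6]=[N:7][C@H:4]1c1ccc(Cl)cc1`, where the bromine stands on the ring carbon next to nitrogen. On the bromo-bearing carbon at carbon path, C4-C9 forms and N6-C3 forms, giving `C[C:3]1=[C:9](Br)[C@@H:4](c2ccc(Cl)cc2)[N:7]=[N:6]1`, where the bromine-bearing carbon lies between two carbons. In both products the alkyne bond is drawn as a double bond inside a five-membered ring, the C4-N7 double bond has dropped to a single bond, and C4 has become a stereocentre bearing the aryl group.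

The forecaster reasoned that C4 should be the nucleophilic end of the diazo unit and N6 the electrophilic end. It reasoned that the bromine would polarise the alkyne and weight its accepting orbital on C9, with the methyl group expected to act only as a weak donor at C3. To the forecaster, joining C4 to C9 should therefore be the matched pairing, and joining N6 to C9 would be the mismatched one. It thought that a ring carbon carrying both bromine and nitrogen would be a less comfortable arrangement. The forecaster expected that the bromo-bearing carbon at carbon path would have the lower barrier, by a moderate margin.

For the energies, barriers are counted from the separated molecules; unless something else is named they are given in electronic energy, in the gas phase, at ωB97M-V/def2-TZVP//B3LYP-D3(BJ)/def2-SVP. On the ordering of the two barriers, the blind forecast that the bromo-bearing carbon at carbon path would have the lower barrier holds: the barrier in electronic energy above the separated molecules at ωB97M-V/def2-TZVP//B3LYP-D3(BJ)/def2-SVP in the gas phase on the bromo-bearing carbon at carbon path, 16.0 kcal/mol, is lower than that on the bromo-bearing carbon at nitrogen path, 17.3 kcal/mol. The blind forecast of 2.0 kcal/mol for the gap by which the bromo-bearing carbon at carbon path would lie below the other, both barriers taken in electronic energy above the separated molecules at ωB97M-V/def2-TZVP//B3LYP-D3(BJ)/def2-SVP in the gas phase, came out 0.7 kcal/mol too large, which counts as a hit.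

Stated directly from the common zero, the barrier in electronic energy above the separated molecules at ωB97M-V/def2-TZVP//B3LYP-D3(BJ)/def2-SVP in the gas phase of the bromo-bearing carbon at nitrogen path lies 1.3 kcal/mol above that of the bromo-bearing carbon at carbon path. In the comparison of the two orientations, the bromo-bearing carbon at carbon path is favoured over the bromo-bearing carbon at nitrogen path, of the paths computed.

What distinguishes the two saddle points is a separate question, and here bond orders are Wiberg bond orders in the IAO basis and charges are IAO charges, at B3LYP-D3(BJ)/def2-SVP. As to position along the path, the transition state is early in both paths. For the new bonds of one orientation, C4-C3 stands at 26% of its change in bond order at the transition state of the bromo-bearing carbon at nitrogen path, and N6-C9 stands at 23% of its change in bond order. In the other orientation, C4-C9 stands at 27% of its change in bond order at the transition state of the bromo-bearing carbon at carbon path, and N6-C3 stands at 21% of its change in bond order. Turning to the diazo carbon, the charge on C4 at the transition state of the bromo-bearing carbon at carbon path, -0.12 e, and that at the transition state of the bromo-bearing carbon at nitrogen path, -0.13 e, are about the same. The bromine-bearing alkyne carbon shows a charge of -0.23 e on C9 at the transition state of the bromo-bearing carbon at carbon path, and the rival saddle point shows a charge of -0.23 e on C9 at the transition state of the bromo-bearing carbon at nitrogen path.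

The products themselves can be set side by side as well: the reaction energy in electronic energy between the separate, relaxed molecules of the two sides at ωB97M-V/def2-TZVP//B3LYP-D3(BJ)/def2-SVP in the gas phase on the bromo-bearing carbon at carbon path, -58.0 kcal/mol, and that on the bromo-bearing carbon at nitrogen path, -57.3 kcal/mol, are about the same. Finally, with the energies taken at the level of the geometries, the barrier in electronic energy above the separated molecules at B3LYP-D3(BJ)/def2-SVP in the gas phase on the bromo-bearing carbon at nitrogen path, 14.1 kcal/mol, is higher than that on the bromo-bearing carbon at carbon path, 12.2 kcal/mol.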